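Look at the drawing first, as the forecaster did: `[N+](=O)([O-])[c:8]1ccc(-c2nc(c([nH]2)-c2ccc(cc2)C(=O)c2ccc(cc2)F)-c2ccccc2)[c:7]([O:1][C:3](C)([CH:4]=[CH2:10])C)[cH:6]1>>c1c(ccc(c1)C(c1ccc(F)cc1)=O)-c1c(nc([nH]1)C1=CC=[C:8]([N+](=O)[O-])[C@H:6]([CH2:10][CH:4]=[C:3](C)C)[C:7]1=[O:1])-c1ccccc1`. The forecaster reasoned that the tertiary carbon C3 should bear developing cationic or radical character with ease, and that this should weaken C3-O1. What can you read off the drawing yourself? On the left, C3 carries two methyl groups and a vinyl group and is bonded to O1, and O1 sits on the ring carbon C7. On the right, C3-O1 breaks and C10-C6 forms. C4-C3 becomes a double bond, C10-C4 falls to a single bond and O1-C7 turns into a double bond. Read left to right, the step is the Claisen rearrangement of an allyl aryl ether.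

What of the nitro group? It stands on C8, next to C6. The forecaster reasoned that it should make the ring a better leaving fragment. That should favour a polarised transition state with an allyl-cation-like part and a phenoxide-like part. And the imidazole ring beside the oxygen? The forecaster judged that it would lower the barrier slightly or leave it alone. How high should the barrier be, then? The forecaster argued that the two methyl groups should take some of the barrier of the parent allyl aryl ether away. The forecaster judged that the transition state would be dissociative, with C3-O1 strongly stretched and C10-C6 long.

Now you can put the calculation beside all this. The source of both energies and geometries is OrbMol v2, a neural network potential. For everything below, barriers count from the minimum at the start of the path, as gas-phase electronic energy, unless said otherwise. What is the energy balance between the two drawn structures? The calculation returns a 6.3 kcal/mol reaction energy, from start to end of the path. And the climb itself? It comes out as a barrier of 29.6 kcal/mol. The blind guess of 29.0 kcal/mol for the barrier ended up 0.6 kcal/mol too low. The path started from a single starting conformer.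

Next, the bonds. The bond orders are of Wiberg's kind, by GFN2-xTB. What do you find at the transition state? The calculation returns C3-O1 with a bond order of 0.20 in the transition structure and C10-C6 with a bond order of 0.30. The two ring bonds at C6 show C7-C6 with a bond order of 1.20 and C6-C8 with a bond order of 1.27. On the oxygen side there is O1-C7 with a bond order of 1.46. The allyl chain has C4-C3 with a bond order of 1.42 and C10-C4 with a bond order of 1.49.

Now the lengths. Take C3-O1. The optimised reactant has a C3-O1 length of 1.47 Å at the path's start, and next comes C3-O1 at 2.25 Å in the transition structure. The forecast of 2.35 Å for C3-O1 turned out 0.10 Å too long. What about C10-C6? The product has C10-C6 at 1.57 Å at the product end of the path, and beside it stands C10-C6 at 2.22 Å at the transition state. The guess of 2.45 Å for C10-C6 turned out 0.23 Å too long. The potential approximates ωB97M-V in def2-TZVPD. A fit to DFT on related steps lowered the energy of the saddle point by three tenths of a kcal/mol.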